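`[H]/N=[CH:6]\[NH:4]CO.C=[CH2:2]`

The bonds of this step change in a ring of four reacting atoms at the saddle point, C6, C2, H2 and N4, and the reaction as drawn is `[H]/N=[CH:6]\[NH:4]CO.C=[CH2:2]>>OC[NH2:4].[H]/N=[CH:6]\[CH:2]=C`. In this step, as in every member of its class, a carbon-carbon bond forms, a hydrogen-nitrogen bond forms, a carbon-hydrogen bond breaks and a carbon-nitrogen bond breaks; the members are steps that start from two molecules, all from a public data set and recomputed here. Membership goes by the changing bonds and by which of them share an atom, not by what else the molecules bear; the largest member has 10 non-hydrogen atoms. The reactant `[H]/N=[CH:6]\[NH:4]CO` is an open chain. C6 carries one hydrogen, a double bond to a terminal imine nitrogen that bears its own hydrogen, and a single bond to N4. N4 carries one hydrogen and a hydroxymethyl group. The other reactant, `C=[CH2:2]`, is ethene: C2 is doubly bonded to a methylene end and carries H2 and one further hydrogen. Both molecules are neutral as drawn. Four bonds change among the named atoms. C6-C2 forms between the imine carbon and the ethene carbon. C2-H2 breaks, and N4-H2 forms. N4-C6 breaks, which parts the nitrogen and its hydroxymethyl group from the imine carbon. The products are `[NH2:4]CO` and `[H]/N=[CH:6]\[CH:2]=C`. In `[NH2:4]CO`, N4 bears the former H2 beside its original hydrogen and the hydroxymethyl group. In `[H]/N=[CH:6]\[CH:2]=C`, the new bond C6-C2 joins the imine carbon to a vinyl group, and C2 bears one hydrogen. The two barriers told here count from the separated molecules; in this class two molecules meet at the saddle point; all at B3LYP-D3(BJ)/def2-SVP in the gas phase, the geometries and harmonic frequencies too. At absolute zero the vibrations still hold energy, the zero-point energy; its change up to the saddle point corrects the electronic barrier. For this step the calculation gives 78.6 kcal/mol in electronic energy and 76.5 kcal/mol with zero-point energy: its correction is -2.1 kcal/mol. In the 130 steps counted for this class the median correction is -1.6 kcal/mol, four in five from -2.6 kcal/mol to -0.4 kcal/mol; this step's correction lies inside that range. An estimate for a further step of the class: its electronic barrier with 1.6 kcal/mol taken off, give or take 1.2 kcal/mol; at least four counted steps in five bear that out. Here: 77.0 kcal/mol with the median correction, 76.5 kcal/mol by the calculation: 0.5 kcal/mol apart, inside the margin.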